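`c1cc([NH2:3])[nH:10]c1>>c1c[c-]([NH3+:3])[n:10]c1` is the first reaction on our board, and `N/C(O)=[C:4](\N)[C:5]#[CH:2]>>[H]/[O+]=C(\N)[C@:4]1(N)[CH:2]=[C-:5]1` is the second. How far does the gap between the barrier of the nitrogen-to-nitrogen hydrogen shift in the aminopyrrole and the barrier of the three-membered ring closure in the alkynyl diamino enol move when we go from electronic energy to free energy?

Let us take our time with the drawings. The reactant of the first reaction, `c1cc([NH2:3])[nH:10]c1`, is a pyrrole: a five-membered ring of four carbon atoms and one nitrogen atom, N10. N10 carries the hydrogen H10. The ring carbon next to N10 carries an amino group, whose nitrogen is N3, and N3 holds two hydrogen atoms of its own. The three remaining ring carbons hold one hydrogen each. We count the bonds to hydrogen while we are here: three on carbon, two on N3, one on N10, six in all.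

Two bonds change. N10-H10 breaks, and N3-H10 forms. H10 leaves the ring nitrogen and lands on the amino nitrogen, and one carbon atom is bonded to both nitrogens. In the product, `c1c[c-]([NH3+:3])[n:10]c1`, N3 holds three hydrogens and is drawn with a positive formal charge, an ammonium group on the ring. N10 now carries no hydrogen. The carbon between N3 and N10 is drawn with a negative formal charge. The ring of five is still there, no atom has left the molecule, and the count of bonds to hydrogen is six again at the end. What is new is the pair of formal charges and the place of H10.

The reactant of the second reaction, `N/C(O)=[C:4](\N)[C:5]#[CH:2]`, is an open chain with no ring at all. At one end sits a terminal alkyne: C2 carries one hydrogen and is triply bonded to C5. C5 is singly bonded to C4. C4 carries an amino group and is doubly bonded to another carbon, and that carbon bears an amino group of its own and a hydroxyl group. We count the bonds to hydrogen again: one on C2, two on each amino nitrogen, one on oxygen, six in all.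

Here one new bond is drawn. C4-C2 forms, and with C5 already bonded to both ends a ring closes. The product, `[H]/[O+]=C(\N)[C@:4]1(N)[CH:2]=[C-:5]1`, holds a three-membered ring made of C4, C2 and C5. Between C2 and C5 the drawing now has a double bond where the reactant had a triple bond. C2 keeps its hydrogen, and C5 is drawn with a negative formal charge. C4 has four single bonds in the product: to C2, to C5, to its amino nitrogen and to the carbon outside the ring. That outer carbon keeps its amino group and is now doubly bonded to oxygen; the oxygen keeps its hydrogen and is drawn with a positive formal charge. No hydrogen changes its partner anywhere in this molecule.

Now we hold the two boards next to each other. Both molecules carry amino groups, both go from a neutral drawing to one with a positive and a negative formal charge, both keep all their atoms, and both reactants show six bonds to hydrogen. They part in much else. The first reaction keeps its ring and its carbon skeleton and moves one hydrogen between two nitrogen atoms. The second reaction leaves every hydrogen in place, builds a ring that was absent at the start, and rearranges bonds among carbon atoms and out to oxygen. The first has no oxygen and no triple bond; the second has no ring to begin with.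

Reading both drawings together, one or more of the bonds that form or break in the first reaction end at a hydrogen atom, in the second reaction none does; both start from one molecule and end as one. Each barrier is counted from the minimum at the reactant end of the path; all stand at ωB97M-V/def2-TZVP on geometries from B3LYP-D3(BJ)/def2-SVP in the gas phase. Zero-point and thermal terms come from a frequency calculation at B3LYP-D3(BJ)/def2-SVP, at 298.15 K. For the first reaction, in kcal/mol: 52.5 in electronic energy, 49.6 with zero-point energy, 49.1 as an enthalpy, 50.8 as a free energy (harmonic, 1 atm), 50.2 as a free energy (low modes after Grimme, 1 M). For the second reaction, in kcal/mol: 52.3 in electronic energy, 50.6 with zero-point energy, 50.5 as an enthalpy, 50.8 as a free energy (harmonic, 1 atm), 50.8 as a free energy (low modes after Grimme, 1 M). A move of the standard state from 1 atm to 1 M changes neither free-energy barrier: one species goes in and one saddle point comes out in each reaction. What is left of the last step once the standard state is set aside, -0.6 in the first reaction and 0.0 kcal/mol in the second, is the low modes' treatment after Grimme.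

Back to the hydrogen shift and the ring closure side by side: the first reaction's barrier less the second's is +0.2 kcal/mol in electronic energy and -0.6 kcal/mol in free energy (low modes after Grimme, 1 M): the gap moves by no more than 1.0 kcal/mol. For the hydrogen shift and the carbon ring closure in turn, zero-point energy shifts the first reaction's barrier by -2.9 and the second reaction's by -1.7 kcal/mol; 1.2 kcal/mol lies between the two steps, and the lower one is the first reaction's. We counted the bonds to hydrogen off the drawings, and in the calculation the first reaction has six modes above 2,500 cm-1 in the reactant and five at the saddle point; the second has six and six; in both the first count equals the number of bonds to hydrogen atoms. Sorting each molecule's motions into the stretches of bonds to hydrogen and the rest, of the two zero-point steps the modes above 2,500 cm-1 give -5.5 in the first reaction and -0.1 kcal/mol in the second, 5.4 kcal/mol apart, the lower in the first reaction; all other modes together give +2.6 in the first and -1.6 kcal/mol in the second. In our pair of hydrogen shift and ring closure, as in 79 of 100 pairs of this kind, the reaction with a hydrogen among the atoms whose bonds form or break has the lower zero-point step. The modes above 2,500 cm-1 are the stretches of the bonds to hydrogen; in the first reaction the one such bond that breaks has no stretch of that kind at the saddle point: it has become the motion over the barrier, which carries no zero-point energy: so the first reaction's barrier with zero-point energy falls. Among hydrogen shifts from nitrogen to nitrogen we can place ours: -2.9 kcal/mol is the first reaction's zero-point step; the 276 reactions from one molecule, where a hydrogen goes from nitrogen to nitrogen, have a median of -3.5, with the first tenth at -4.4 and the last at -2.5 kcal/mol: it lies between the two tenths. The closure of the small carbon ring has its own company: among the 665 reactions from one molecule with no hydrogen among the atoms whose bonds form or break, whose changing bonds close a ring of three, the zero-point step has a median of -1.8 and its first and last tenth at -2.6 and -1.0 kcal/mol: the second reaction's, -1.7 kcal/mol, lies between these two tenths.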